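`Cl[C:9]#[N+:7][O-:3].CC(=O)C1=CC(=O)[CH:1]=[CH:8]C1=O`

Two bonds have to be made in this step, C9-C8 and O3-C1; no bond is broken outright. The partners are `Cl[C:9]#[N+:7][O-:3]`, a chain in which O3, N7 and C9 stand in a row with a chlorine atom on C9, and `CC(=O)C1=CC(=O)[CH:1]=[CH:8]C1=O`, a six-membered ring that carries two ring carbonyl groups and an acetyl group. C1 and C8 are the two adjacent unsubstituted ring carbons, each flanked by a ring carbonyl carbon. As the ends of the chain are joined to them, C8-C1 drops to a single bond and the triple bond C9-N7 is drawn as a double bond in the product `CC(=O)C1=CC(=O)[C@@H:1]2[O:3][N:7]=[C:9](Cl)[C@@H:8]2C1=O`. At the saddle point the reacting atoms O3, N7, C9, C8 and C1 form a ring of five atoms.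

What the drawn structures leave open is the energy. How high does the saddle point lie above the two molecules? And how does that height differ among the levels applied to it, when the structures themselves are left untouched? On conventions: the level is B3LYP-D3(BJ)/def2-SVP in the gas phase and the energies are given in electronic energy, unless something else is named; a barrier is counted from the separated molecules.

For the barrier itself, with the saddle point and the minima on both sides kept as optimised at B3LYP-D3(BJ)/def2-SVP, the barrier in electronic energy above the separated molecules in the gas phase comes to 0.6 kcal/mol at B3LYP-D3(BJ)/def2-SVP, 9.2 kcal/mol at B3LYP/def2-SVP, 5.7 kcal/mol at M06-2X/6-311+G(d,p), 5.6 kcal/mol at ωB97X-D/6-311+G(d,p) and 5.4 kcal/mol at ωB97X-D/def2-SVP.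

The reaction energies form a separate set. The geometry's own level yields a reaction energy of -43.0 kcal/mol in electronic energy between the separate, relaxed molecules of the two sides at B3LYP-D3(BJ)/def2-SVP in the gas phase. Next stands a reaction energy of -35.3 kcal/mol in electronic energy between the separate, relaxed molecules of the two sides at B3LYP/def2-SVP//B3LYP-D3(BJ)/def2-SVP in the gas phase. The third entry is a reaction energy of -50.8 kcal/mol in electronic energy between the separate, relaxed molecules of the two sides at M06-2X/6-311+G(d,p)//B3LYP-D3(BJ)/def2-SVP in the gas phase. The calculation then gives a reaction energy of -49.0 kcal/mol in electronic energy between the separate, relaxed molecules of the two sides at ωB97X-D/6-311+G(d,p)//B3LYP-D3(BJ)/def2-SVP in the gas phase. The set closes with a reaction energy of -49.5 kcal/mol in electronic energy between the separate, relaxed molecules of the two sides at ωB97X-D/def2-SVP//B3LYP-D3(BJ)/def2-SVP in the gas phase.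

There remain the shifts of the barrier, taken in the same order of levels. Set against B3LYP-D3(BJ)/def2-SVP, B3LYP/def2-SVP//B3LYP-D3(BJ)/def2-SVP raises the barrier, counted from the separated molecules, by 8.6 kcal/mol, both in electronic energy in the gas phase. Set against B3LYP-D3(BJ)/def2-SVP, M06-2X/6-311+G(d,p)//B3LYP-D3(BJ)/def2-SVP raises the barrier, counted from the separated molecules, by 5.1 kcal/mol, both in electronic energy in the gas phase. Set against B3LYP-D3(BJ)/def2-SVP, ωB97X-D/6-311+G(d,p)//B3LYP-D3(BJ)/def2-SVP raises the barrier, counted from the separated molecules, by 5.0 kcal/mol, both in electronic energy in the gas phase. Set against B3LYP-D3(BJ)/def2-SVP, ωB97X-D/def2-SVP//B3LYP-D3(BJ)/def2-SVP raises the barrier, counted from the separated molecules, by 4.8 kcal/mol, both in electronic energy in the gas phase.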